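The problem concerns a single intramolecular step, `[H]/N=[CH:3]\[N:7](C)/[C:4](N)=[N:9]/[H]>>[H]/N=[CH:3]\[NH:9]/[C:4](N)=[N:7]\C`, in which the reactant `[H]/N=C\N(C)/C(N)=N/[H]` gives the product `[H]/N=C\N/C(N)=N\C`. How high is the barrier, and what is the reaction energy? The convention for the answer: unless something else is named, an energy here is an electronic energy at B3LYP-D3/TZVP in the gas phase, and a barrier is counted from the reactant as the data set optimised it on its own. The energies are the RGD1 data set's own, at B3LYP-D3/TZVP; the set assigned the saddle point to this reaction with a trained classifier and reports no path followed from it at a DFT level; bond orders and charges are ours, at B3LYP-D3(BJ)/def2-SVP on the data set's geometries.

The solution begins with the structures as drawn. In the reactant, C3 is the carbon of a formimidoyl group and is bonded to N7, which also bears a methyl group and is bonded to C4. C4 carries an amino group and a double bond to N9, whose only other partner is a hydrogen. In the product, C3 is bonded to N9, which keeps its hydrogen, and N7 keeps its methyl group. Between the two pictures C3-N9 forms and N7-C3 breaks. N7-C4 rises to a double bond, and C4-N9 drops to a single bond. The reacting atoms C3, N7, C4 and N9 form a ring of four atoms at the saddle point, and one molecule stands on each side.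

What kind of transition state would one picture from these structures alone? The forecaster reasoned that the lone pair on N9 would reach over the amidine unit to C3. It thought that the imine nitrogen on C3 could take up electron density as the new bond develops. The forecaster held that the amino group on C4 should support a framework in which both nitrogens share the migrating carbon. The forecaster argued that a four-membered arrangement should cost energy through poor overlap and compressed angles at C4, yet it expected the imine nitrogen on C3 to ease the shift by making that carbon accommodating. The forecaster expected both partial bonds to be long. It guessed that the breaking bond would be the longer one, because it judged the methylated nitrogen to be the better leaving group.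

The first question is how the two partial bonds stand at the saddle point. The calculation gives lengths of 1.75 Å for C3-N9 and 1.75 Å for N7-C3 at the transition state. For the forming bond, the forecast of 1.92 Å for C3-N9 came out 0.17 Å too long. For the breaking bond, the forecast of 1.97 Å for N7-C3 came out 0.22 Å too long.

The second question is how far each bond has changed, and a word on the measure is needed: charges are IAO charges and bond orders are Wiberg bond orders in the IAO basis, at B3LYP-D3(BJ)/def2-SVP on the data set's geometries. The calculation gives a bond order of 0.60 for C3-N9 at the transition state and a bond order of 0.56 for N7-C3. On the share of the change: C3-N9 has made 52% of its change in bond order, and N7-C3 has made 50% of its change in bond order. The two bonds of the amidine unit show a bond order of 1.39 for N7-C4 and a bond order of 1.32 for C4-N9. As to the position of the saddle point, the transition state is central.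

The third question is the height of the climb. The calculation gives a barrier of 44.5 kcal/mol in electronic energy at B3LYP-D3/TZVP in the gas phase (above the reactant as the data set optimised it on its own). On this quantity, the blind forecast of 32.0 kcal/mol for the barrier in electronic energy at B3LYP-D3/TZVP in the gas phase (above the reactant as the data set optimised it on its own) came out 12.5 kcal/mol too low.

The last question is the balance between the two sides. The calculation gives a reaction energy of 0.4 kcal/mol in electronic energy at B3LYP-D3/TZVP in the gas phase (between the molecules of the two sides, each as the data set optimised it on its own). For the back reaction it gives a reverse barrier of 44.1 kcal/mol in electronic energy at B3LYP-D3/TZVP in the gas phase (above the product as the data set optimised it on its own).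

Answer: a barrier of 44.5 kcal/mol in electronic energy at B3LYP-D3/TZVP in the gas phase (above the reactant as the data set optimised it on its own); a reaction energy of 0.4 kcal/mol in electronic energy at B3LYP-D3/TZVP in the gas phase (between the molecules of the two sides, each as the data set optimised it on its own).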